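Which bonds are made and broken in `CC(=O)[N-:2][N+:1](C)=[CH2:8].NC(=O)[CH:3]=[CH2:6]>>CC(=O)[N:2]1[N:1](C)[CH2:8][CH2:6][C@@H:3]1C(N)=O`, how high is the barrier of this step, and where does the step stand in its class? Two bonds have to be made, C8-C6 and N2-C3, while C8-N1 drops to a single bond and C6-C3 drops to a single bond. As drawn, from left to right, this step is a 1,3-dipolar cycloaddition of an azomethine imine to an alkene. The dipole is an open chain of three atoms: N2 carries the negative formal charge and an acetyl group, N1 carries the positive formal charge and a methyl group, and C8 is a methylene end joined to N1 by a double bond. In the alkene, C6 is the unsubstituted methylene end, and C3 carries one hydrogen and the carbamoyl group. New in the product is a saturated five-membered ring of N1, N2, C3, C6 and C8, free of formal charges, in which C3 is a stereocentre that bears the carbamoyl group. Both barriers are electronic energies in the gas phase, counted from the separated molecules, on geometries from B3LYP-D3(BJ)/def2-SVP. The path computed for this step runs through the exo saddle point. The barrier of this step: 8.9 kcal/mol at M06-2X/def2-TZVP; 8.3 kcal/mol at ωB97M-V/def2-TZVP; the move, -0.6 kcal/mol. Over 97 steps of the class, computed alike, that change has a median of -0.2 kcal/mol; its middle eight tenths run from -0.7 kcal/mol to +0.1 kcal/mol: this step lies inside that span. The class's median move is small, -0.2 kcal/mol, so it is the allowance that counts; what carries over to a next step computed alike is the barrier at M06-2X/def2-TZVP plus the class's median, with an allowance of 0.5 kcal/mol, as an estimate of the barrier at ωB97M-V/def2-TZVP: of the steps counted, eight of ten or more bear that out. This step itself: 8.9 kcal/mol at M06-2X/def2-TZVP against 8.3 kcal/mol at ωB97M-V/def2-TZVP, 0.6 kcal/mol apart; with the median added 8.7 kcal/mol, 0.4 kcal/mol apart: within the allowance. This step is one of the 97 steps counted.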